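`COC(OC)[N+:9]([B-:3](Cl)(Cl)[CH2:7][CH:2]=[CH2:8])=[CH2:4]`

When someone quotes the barrier of this step, which number is meant, given that one saddle point can be quoted in several ways?

Begin with the ring of six atoms in which the bonds change: B3, C7, C2, C8, C4 and N9, as the drawing shows: `COC(OC)[N+:9]([B-:3](Cl)(Cl)[CH2:7][CH:2]=[CH2:8])=[CH2:4]>>COC(OC)[N:9]([B:3](Cl)Cl)[CH2:4][CH2:8][CH:2]=[CH2:7]`. As drawn, from left to right, this step is a transfer of the allyl group from boron to the imine carbon within the adduct of an allylborane with an imine, over a ring of six, giving an aminoborane. Read the two sides against each other. The bond C8-C4 forms and C7-B3 breaks in the same step, C2-C7 rises to a double bond, and C8-C2 and N9-C4 each drop to a single bond. At the saddle point these six atoms form a boat.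

Your question splits into three. How high does that saddle point stand? What becomes of the figure as the bare electronic energy gives way to other kinds of energy? And from which point on the reactant side does the count begin?

We fix a convention for all of this. Unless something else is named, barriers are counted from the reactant at its lowest located minimum and given in electronic energy, in the gas phase, at ωB97M-V/def2-TZVP//B3LYP-D3(BJ)/def2-SVP. The step faces a 15.6 kcal/mol barrier in electronic energy above the reactant at its lowest located minimum at ωB97M-V/def2-TZVP//B3LYP-D3(BJ)/def2-SVP in the gas phase.

Now go through the kinds of energy, one term at a time. Zero-point energy is the vibrational energy that a molecule keeps even in its lowest vibrational state. With that term included, the step faces a 15.6 kcal/mol barrier in electronic energy with zero-point energy above the reactant at its lowest located minimum at ωB97M-V/def2-TZVP//B3LYP-D3(BJ)/def2-SVP in the gas phase. Turning to enthalpy, the calculation places the step at a 15.0 kcal/mol barrier in enthalpy above the reactant at its lowest located minimum at ωB97M-V/def2-TZVP//B3LYP-D3(BJ)/def2-SVP in the gas phase. Free energy with harmonic modes comes next, and the step carries a 16.2 kcal/mol barrier in free energy (harmonic, 1 atm) above the reactant at its lowest located minimum at ωB97M-V/def2-TZVP//B3LYP-D3(BJ)/def2-SVP in the gas phase. Change the treatment of the low modes, and the step carries a 16.3 kcal/mol barrier in free energy (low modes after Grimme, 1 atm) above the reactant at its lowest located minimum at ωB97M-V/def2-TZVP//B3LYP-D3(BJ)/def2-SVP in the gas phase. Change the standard state, and the harmonic treatment gives a 16.2 kcal/mol barrier in free energy (harmonic, 1 M) above the reactant at its lowest located minimum at ωB97M-V/def2-TZVP//B3LYP-D3(BJ)/def2-SVP in the gas phase. With the low modes treated as before and the same standard state, the step carries a 16.3 kcal/mol barrier in free energy (low modes after Grimme, 1 M) above the reactant at its lowest located minimum at ωB97M-V/def2-TZVP//B3LYP-D3(BJ)/def2-SVP in the gas phase.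

There remains the starting point of the count. All of these figures start from the reactant at its lowest located minimum. The path through the saddle point, traced back, ends in a minimum of its own on the reactant side, and a count can start there too. From that minimum the calculation arrives at a 14.9 kcal/mol barrier in electronic energy above the minimum at the reactant end of the path at ωB97M-V/def2-TZVP//B3LYP-D3(BJ)/def2-SVP in the gas phase.

Where does the step lead? The calculation finds a reaction energy that comes to -22.9 kcal/mol in electronic energy between the minima at the two ends of the path at B3LYP-D3(BJ)/def2-SVP in the gas phase. The step shows a reaction energy that comes to -22.4 kcal/mol in electronic energy between the minima at the two ends of the path at ωB97M-V/def2-TZVP//B3LYP-D3(BJ)/def2-SVP in the gas phase.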